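`N[C:8](N)=[CH:1]C[O:5][CH:7]=O`

Let me find the ring. Four atoms carry the change: C8, C1, O5 and C7. I read them off the reactant, `N[C:8](N)=[CH:1]C[O:5][CH:7]=O`. C8 bears two amino groups and is drawn with a double bond to C1. C1 is joined to a methylene carbon, and that carbon is joined to O5. O5 holds the formyl carbon C7. The product is `N[C:8](N)([CH:7]=O)[C@H:1]1C[O:5]1`.

Now I list the bonds. C7-O5 breaks. C8-C7 forms. C1-O5 forms. C8-C1 drops to a single bond. Going round: C8 to C1, C1 to O5, O5 to C7, C7 to C8. That closes the ring of four reacting atoms.

What does this do to the skeleton? The formyl group leaves O5 and ends on C8. O5 keeps its methylene carbon and takes C1 as a second neighbour. C1, the methylene carbon and O5 make a three-membered ring in the product, an epoxide. C1 becomes a stereocentre. C8 ends with four single bonds: two amino groups, the formyl carbon and C1.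

My questions. Where do the atoms stand near the reactant end of the stretch? Where does the transition state lie? How high is it? Does the old bond to O5 change at the same pace as the new bond to O5, or does one of them run in front?

Two conventions, then I walk. For the bonds, by bond order is meant the Wiberg bond order in the IAO basis. For the energies, the level is B3LYP-D3(BJ)/def2-SVP in the gas phase and the energies are given in electronic energy, unless something else is named; a barrier is counted from the minimum at the reactant end of the path.

I start near the reactant end. I want the two open distances, C7 to C8 and O5 to C1, and the bond that still holds the formyl group. In the computed path, 3% into the stretch of the path in which the bonds change, the electronic energy at B3LYP-D3(BJ)/def2-SVP in the gas phase stands at 28.3 kcal/mol above the minimum at the reactant end of the path; C8-C7 is 2.55 Å long (bond order 0.02), C1-O5 is 2.30 Å long (0.03), C7-O5 is 1.37 Å long (1.02).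

Next I want the top. I look for where it sits on the stretch. According to the calculation, the transition state lies at 60% of the stretch of the path in which the bonds change. I also want to know what kind of saddle point this is, and judged by how far the bond changes have come, the transition state is central.

How high is it? The path itself has a barrier in electronic energy above the minimum at the reactant end of the path at B3LYP-D3(BJ)/def2-SVP in the gas phase that comes to 86.9 kcal/mol. A single-point energy on the same geometries yields a barrier in electronic energy above the minimum at the reactant end of the path at ωB97M-V/def2-TZVP//B3LYP-D3(BJ)/def2-SVP in the gas phase that comes to 86.3 kcal/mol.

Now I step past the top, toward the product side. The same three bonds are the ones to watch. I look at the gap between C7 and O5, at the contact between C7 and C8, and at the closing three-membered ring. Here, 74% into the stretch of the path in which the bonds change, the electronic energy at B3LYP-D3(BJ)/def2-SVP in the gas phase stands at 79.8 kcal/mol above the minimum at the reactant end of the path; C8-C7 is 1.68 Å long (bond order 0.75), C1-O5 is 1.84 Å long (0.65), C7-O5 is 2.00 Å long (0.24).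

Is there a resting place anywhere on the way? On this the computed profile is plain: the path has a single stage.

One question is left. O5 takes part in two of the changes, one bond given up and one bond taken on. Which of the two runs in front? For the bond given up, C7-O5 reaches half of its change at 47% of the stretch of the path in which the bonds change. For the bond taken on, C1-O5 reaches half of its change at 65% of that stretch. As for the sequence, along the path C1-O5 lags behind C7-O5.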